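Which groups sit on the reacting atoms in `CC(=O)c1ccc([C:5](=[O:8])[CH:9]=[C:4]=[O:3])cc1.FC(F)(F)[CH:6]=[O:2]>>CC(=O)c1ccc([C:5]2=[CH:9][C:4](=[O:3])[O:2][C@@H:6](C(F)(F)F)[O:8]2)cc1`?

As drawn, from left to right, this step is a [4+2] cycloaddition of an alpha-oxoketene with a carbonyl compound to a 1,3-dioxin-4-one.

In the oxoketene, C5 is a ketone carbon. It carries the carbonyl oxygen O8 and a benzene ring, and that ring bears an acetyl group para to C5. Next to C5 stands C9, which carries one hydrogen. C9 is joined by a double bond to the ketene carbon C4, and C4 also holds O3 by a double bond. In the other molecule, C6 is an aldehyde carbon: it carries one hydrogen and the trifluoromethyl group, and it holds O2 by a double bond.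

Which atoms join? The chain O8, C5, C9, C4 has O8 and C4 at its ends, and the aldehyde offers C6 and O2. O8 joins C6, and C4 joins O2.

Which bonds change as drawn? Two bonds form between the molecules, O8-C6 and C4-O2, and no bond breaks. C5-C9 rises to a double bond. O8-C5 drops to a single bond, as do C9-C4 and C6-O2.

What is new in the product? It holds a new ring of six atoms, two of them oxygens. C6 is now a stereocentre between the two ring oxygens and keeps its hydrogen and the trifluoromethyl group. C4 is now a ring carbonyl carbon bearing O3, and C5 keeps the benzene ring on the new ring double bond.

The geometries come from B3LYP-D3(BJ)/def2-SVP; the barriers, electronic energies in the gas phase, count from the complex of the two partners. Counted from the separated molecules this step's barrier at M06-2X/def2-TZVP is 3.6 kcal/mol: the two first bind to a complex 7.2 kcal/mol below them, and it is from that complex that the climb to the saddle point starts; so the barriers here count from it.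

At M06-2X/def2-TZVP this step's barrier is 10.8 kcal/mol, at ωB97M-V/def2-TZVP 9.5 kcal/mol: a move by -1.3 kcal/mol. Among the 248 steps of its class computed alike the median move is -1.1 kcal/mol; between -1.5 kcal/mol and -0.7 kcal/mol lie eight of ten: this step lies inside that span. For a next step of this class computed alike: add the class's median to the barrier at M06-2X/def2-TZVP and allow for 0.4 kcal/mol: in eight of ten or more of these steps the sum lay that near the barrier at ωB97M-V/def2-TZVP. For this step the sum is 9.7 kcal/mol and the barrier at ωB97M-V/def2-TZVP 9.5 kcal/mol: 0.2 kcal/mol apart, within the allowance; taken as it is, the barrier at M06-2X/def2-TZVP misses that at ωB97M-V/def2-TZVP by 1.3 kcal/mol; this step is itself among the 248 steps counted.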